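Take the drawn reaction, `CO[C:5]([O:3][C@@H:8](c1cccc([N+](=O)[O-])c1)[CH:6]=[CH2:4])=[CH2:9]>>CO[C:5](=[O:3])[CH2:9][CH2:4]/[CH:6]=[CH:8]/c1cccc([N+](=O)[O-])c1`, and start with what sits on the reacting atoms. C5 carries a methoxy group and the ether oxygen O3, and it is double-bonded to C9, a methylene end. O3 links C5 to C8. C8 is a stereocentre that carries one hydrogen and a nitrophenyl group, and next to it stands C6, double-bonded to C4, a second methylene end. On the right, C5 has become the carbon of a methyl ester, and the nitrophenyl group sits on a drawn trans double bond.

As drawn, from left to right, this step is a Claisen-type [3,3]-sigmatropic rearrangement of an allyl vinyl or allyl aryl ether, sulfide or amine.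

Two bonds change outright: C9-C4 forms and O3-C8 breaks. C5-O3 rises to a double bond, and so does C8-C6. C9-C5 drops to a single bond, and so does C6-C4. At the transition state the reacting atoms form a ring of six atoms, in a boat shape.

For a chemist planning this step, the open questions are simple. How high is the barrier to that saddle point? Does the figure move with the kind of energy quoted? And does it move when the same geometries go to another method?

Unless something else is named, barriers are counted from the reactant at its lowest located minimum and given in electronic energy, in the gas phase, at ωB97M-V/def2-TZVP//B3LYP-D3(BJ)/def2-SVP. The calculation gives the step a barrier of 25.7 kcal/mol in electronic energy above the reactant at its lowest located minimum at ωB97M-V/def2-TZVP//B3LYP-D3(BJ)/def2-SVP in the gas phase.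

Now go through the kinds of energy one at a time. Zero-point energy is the vibrational energy that a molecule keeps even at absolute zero. With that term included, the step has a barrier of 24.4 kcal/mol in electronic energy with zero-point energy above the reactant at its lowest located minimum at ωB97M-V/def2-TZVP//B3LYP-D3(BJ)/def2-SVP in the gas phase. Enthalpy comes next, with a barrier of 24.1 kcal/mol in enthalpy above the reactant at its lowest located minimum at ωB97M-V/def2-TZVP//B3LYP-D3(BJ)/def2-SVP in the gas phase. Free energy brings a barrier of 25.3 kcal/mol in free energy (harmonic, 1 atm) above the reactant at its lowest located minimum at ωB97M-V/def2-TZVP//B3LYP-D3(BJ)/def2-SVP in the gas phase. Treating the low modes another way gives a barrier of 24.8 kcal/mol in free energy (low modes after Grimme, 1 atm) above the reactant at its lowest located minimum at ωB97M-V/def2-TZVP//B3LYP-D3(BJ)/def2-SVP in the gas phase. Then comes the standard state, where the step shows a barrier of 25.3 kcal/mol in free energy (harmonic, 1 M) above the reactant at its lowest located minimum at ωB97M-V/def2-TZVP//B3LYP-D3(BJ)/def2-SVP in the gas phase. The last variant combines both changes, with a barrier of 24.8 kcal/mol in free energy (low modes after Grimme, 1 M) above the reactant at its lowest located minimum at ωB97M-V/def2-TZVP//B3LYP-D3(BJ)/def2-SVP in the gas phase.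

What about the method? Keep the geometries and change only the energy calculation. In that comparison, the barrier in electronic energy above the reactant at its lowest located minimum in the gas phase, always with the saddle point and the minima on both sides as optimised at B3LYP-D3(BJ)/def2-SVP, comes to 18.5 kcal/mol at B3LYP-D3(BJ)/def2-SVP, 20.1 kcal/mol at B3LYP/6-31G(d), 17.3 kcal/mol at B3LYP-D3(BJ)/6-31G(d), 26.4 kcal/mol at M06-2X/6-31G(d) and 25.7 kcal/mol at ωB97M-V/def2-TZVP. The geometries came from the first method in that list, and each other method can be set against it. For the next in line, from B3LYP-D3(BJ)/def2-SVP to B3LYP/6-31G(d)//B3LYP-D3(BJ)/def2-SVP the barrier, counted from the reactant at its lowest located minimum, rises by 1.6 kcal/mol; both barriers are in electronic energy in the gas phase. For the one after it, from B3LYP-D3(BJ)/def2-SVP to B3LYP-D3(BJ)/6-31G(d)//B3LYP-D3(BJ)/def2-SVP the barrier, counted from the reactant at its lowest located minimum, falls by 1.2 kcal/mol; both barriers are in electronic energy in the gas phase. For the one after that, from B3LYP-D3(BJ)/def2-SVP to M06-2X/6-31G(d)//B3LYP-D3(BJ)/def2-SVP the barrier, counted from the reactant at its lowest located minimum, rises by 7.9 kcal/mol; both barriers are in electronic energy in the gas phase.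

Where does the step lead? The step shows a reaction energy that comes to -45.3 kcal/mol in electronic energy between the minima at the two ends of the path at B3LYP-D3(BJ)/def2-SVP in the gas phase. The path ends with a reaction energy that comes to -44.8 kcal/mol in electronic energy between the minima at the two ends of the path at ωB97M-V/def2-TZVP//B3LYP-D3(BJ)/def2-SVP in the gas phase.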